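The forecaster saw the structures, the bonds that change, the level and the medium, and saw no number from the calculation. The reaction as drawn is `C1CC1[N+:5](=[CH2:4])[O-:2].C[C:8]#[C:6]c1ccccn1>>C[C:8]1=[C:6](c2ccccn2)[O:2][N:5](C2CC2)[CH2:4]1`. The step drawn here, read from left to right, is a 1,3-dipolar cycloaddition of a nitrone to an alkyne. Partner A is `[CH2:4]=[N+:5]([O-:2])C1CC1`, which bears O2, C4 and N5, and partner B is `C[C:8]#[C:6]c1ccccn1`, which bears C6 and C8.

In partner A, N5 carries the cyclopropyl ring and is joined to O2 and, by a double bond, to C4. In partner B, C6 carries the pyridine ring, C8 carries the methyl group, and a triple bond joins the two. C4-C8 and O2-C6 form, so a five-membered ring closes with N5 in it. C4-N5 drops to a single bond, and C8-C6 is drawn as a double bond in the product.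

From the structures the forecaster expected C8, remote from the pyridine ring, to be the more nucleophilic alkyne carbon, which is probably mistaken, as that ring should make C8 the more electrophilic one. C4 was expected to be the more electrophilic end of the dipole. The forecaster reasoned that carbon-carbon bond formation should therefore run ahead of carbon-oxygen bond formation. C4-C8 was expected to be the shorter forming bond at the transition state, and O2-C6 the longer. The forecaster argued that the linear alkyne must bend, and that the pyridine conjugation and the methyl group should reduce reactivity somewhat. The forecaster reasoned that bringing two molecules together would add an entropic penalty to the free energy. The forecaster concluded with a single figure for the barrier. Both forming bonds should still be stretched well beyond their final values, and the alkyne should be only partly bent. The transition state would then be central.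

The optimised transition state joins five reacting atoms in a ring. The carbon-carbon contact in this structure comes out with C4-C8 measuring 2.05 Å at the transition state. The forecast of 2.15 Å for C4-C8 was 0.10 Å too long, which counts as a hit. The carbon-oxygen contact comes out with O2-C6 measuring 2.31 Å. The forecast of 2.35 Å for O2-C6 was 0.04 Å too long, which counts as a hit. The closed ring has C4-C8 measuring 1.51 Å at the product end of the path and O2-C6 measuring 1.37 Å.

Bond orders describe the same structure in another way. The bond orders are of Wiberg's kind, in the IAO basis and the charges are IAO charges, at B3LYP-D3(BJ)/def2-SVP. The saddle point has C4-C8 with a bond order of 0.42 at the transition state and O2-C6 with a bond order of 0.22. The three other bonds whose computed order changes appear as C4-N5 with a bond order of 1.33, C8-C6 with a bond order of 2.37 and N5-O2 with a bond order of 1.27, though the last is drawn as a single bond on both sides. C4-C8 has covered 42% of the way to its product bond order, and O2-C6 has covered 21% of the way to its product bond order. The two forming bonds have made 32% of their change in bond order on average. The blind forecast that the transition state would be central does not hold: this is an early transition state. At the transition state, C4-C8 is further along than O2-C6, and along the path the bonds change in one stage.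

The energies come next. Unless something else is named, an energy here is a free energy (low modes after Grimme, 1 atm) at ωB97M-V/def2-TZVP on geometries from B3LYP-D3(BJ)/def2-SVP in the gas phase and a barrier is counted from the separated molecules. The electronic energy of the saddle point divides into the distortion of each partner and the interaction between them. The 12.9 kcal/mol of electronic energy to distort partner A, the 11.5 kcal/mol of electronic energy to distort partner B and the electronic interaction energy of -17.4 kcal/mol between them add up to the barrier of 7.0 kcal/mol in electronic energy above the separated molecules at B3LYP-D3(BJ)/def2-SVP in the gas phase. For the whole step, the calculation has a reaction energy of -33.7 kcal/mol at ωB97M-V/def2-TZVP//B3LYP-D3(BJ)/def2-SVP in the gas phase, in free energy (low modes after Grimme, 1 atm), between the separate, relaxed molecules of the two sides. The path up to the transition state comes out as a 29.0 kcal/mol barrier at ωB97M-V/def2-TZVP//B3LYP-D3(BJ)/def2-SVP in the gas phase, in free energy (low modes after Grimme, 1 atm), above the separated molecules. The blind forecast of 27.0 kcal/mol for the barrier in free energy (low modes after Grimme, 1 atm) above the separated molecules at ωB97M-V/def2-TZVP//B3LYP-D3(BJ)/def2-SVP in the gas phase was 2.0 kcal/mol too low, which counts as a hit.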